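`COc1ccccc1[CH2:3][CH2:9][S@@:7](C)=[O:6]>>COc1ccccc1[CH:3]=[CH2:9].C[S:7][OH:6]`

`C[S@@:7](=[O:6])[CH2:9][CH2:3]C=O>>C[S:7][OH:6].O=C[CH:3]=[CH2:9]`

The pair shown is made of two reactions of a single class: each time, from left to right as drawn, a sulfoxide syn elimination.

The single change between the two structures lies on C3: the 2-methoxyphenyl member carries there a benzene ring with a methoxy group on the ring carbon adjacent to the point of attachment, and the formyl member carries a formyl group. On the left-hand side of each reaction stands one molecule, a sulfoxide, in which S7 bears O6, a methyl group and C9, C9 is joined to C3, and C3 bears H3. On the right-hand side stand two molecules. One is a terminal alkene built from C3, C9 and the group on C3. The other, common to both reactions, has S7 bearing the methyl group and O6, with O6 bearing the former H3. The right-hand side has the new bond H3-O6, C3-C9 rises to a double bond, and S7-O6 drops to a single bond; H3-C3 and C9-S7 are gone. On each side the changed group is attached directly to C3, an atom whose bonds change. On the left-hand side it stands beside H3 and C9, two bonds from S7; on the right-hand side it stands at one end of the double bond, in the molecule that lacks S7.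

The structures of reactants and products were optimised once, in the gas phase, and both media use them; two reaction energies within 1.0 kcal/mol of each other are too close to call; otherwise the more negative one is named as the lower; only the medium changes; the reaction energies stay electronic and at B3LYP-D3(BJ)/def2-SVP; both reaction energies are defined alike: the difference between the separate, relaxed molecules of the two sides, with the left-hand side subtracted.

The 2-methoxyphenyl member's reaction energy in the gas phase amounts to 12.2 kcal/mol, the formyl member's to 11.4 kcal/mol, 0.8 kcal/mol from each other: no lower member is named.

In a conductor-like polarizable continuum model of acetonitrile the 2-methoxyphenyl member shows a reaction energy of 13.0 kcal/mol, the formyl member one of 10.9 kcal/mol; the difference comes to 2.1 kcal/mol, and the lower value belongs to the formyl member.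

Run the formyl member's reaction forwards and the 2-methoxyphenyl member's backwards, on paper: the energy of that exchange is the formyl member's reaction energy less the 2-methoxyphenyl member's.

From the gas phase to the conductor-like model of acetonitrile, +0.8 kcal/mol is the shift of the 2-methoxyphenyl member's reaction energy and -0.5 kcal/mol that of the formyl member's; with its sign, the difference is -0.8 kcal/mol before and -2.1 kcal/mol after the change, 1.3 kcal/mol apart.

The count for this class covers 80 pairs built from 76 reactions: by size, reaction energies shift by 0.8 kcal/mol in the median and differences change by 0.9 kcal/mol; eight in ten differences change by no more than 1.9 kcal/mol; a lower member can be named in the gas phase in 46 pairs: in the conductor-like model of acetonitrile the same member is lower in 37, the other in none, and the call is too close in 9; the pairs counted for the class include this pair.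

If a further pair from the class is to be judged, take the difference in the conductor-like model of acetonitrile to be its value in the gas phase: within 1.9 kcal/mol of that value eight times out of ten; in 37 of the 46 ranked pairs the lower member stays the same; in this class one reaction energy alone shifts no more than a difference changes: 0.8 kcal/mol against 0.9 kcal/mol in the median; agreement between the two settings is counted; the accuracy of the continuum model is a separate matter.

In this pair the difference changes by 1.3 kcal/mol, within the rule's 1.9 kcal/mol; no ranking can be given in the gas phase; in the conductor-like model of acetonitrile the formyl member is the lower.

How often such an estimate holds was counted on some computed cases of the class; for further cases it may hold less often.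

On the same geometries the more reliable ωB97M-V/def2-TZVP gives gas-phase reaction energies of +20.0 kcal/mol for the 2-methoxyphenyl member and +17.4 kcal/mol for the formyl member. By those values the formyl member has the lower reaction energy.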